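Here is what I have: `C[Se@:3](=[O:4])[C:6](C)(CCC(F)(F)F)[CH3:1]>>C[Se:3][OH:4].C[C:6](CCC(F)(F)F)=[CH2:1]`. I read the left side. Se3 carries a methyl group and O4, drawn with a double bond. Se3 is also bonded to C6. C6 has no hydrogen on it. It carries a plain methyl group, the carbon C1, and a chain of two methylene units that ends in a trifluoromethyl group. The three fluorines stand at the end of that chain, on neither C1 nor C6. C1 is itself a methyl carbon, and H1 is one of its three hydrogens. O4 is the only oxygen in the molecule. The atoms linking O4 to H1 through the drawn bonds are Se3, C6 and C1.

Now the right side. It holds two separate molecules. Se3 keeps its methyl group and O4, and O4 now carries the former H1. C1 and C6 now share a double bond, and C6 still holds the methyl group and the chain. The step drawn here, read from left to right, is a selenoxide syn elimination.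

I list the changes. H1-O4 forms. H1-C1 breaks. C6-Se3 breaks. C1-C6 rises to a double bond, and Se3-O4 drops to a single bond. So one bond forms and two break, with H1 passing from carbon to oxygen. I want two things from the path: where the transition state lies, and how these bonds are timed against each other.

I fix my terms now. The setting, unless another is named: electronic energy, B3LYP-D3(BJ)/def2-SVP, the gas phase, with a barrier measured from the minimum at the reactant end of the path. By bond order is meant the Wiberg bond order in the IAO basis.

I start on the climb and keep my eye on H1, on O4 and on Se3. The point at 25% of the stretch of the path in which the bonds change has an electronic energy at B3LYP-D3(BJ)/def2-SVP in the gas phase of 9.9 kcal/mol above the minimum at the reactant end of the path, with 1.83 Å for H1-O4 (bond order 0.09), 1.12 Å for H1-C1 (0.85), 2.36 Å for C6-Se3 (0.65).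

Where does the transition state lie? The transition state comes at 55% of the stretch of the path in which the bonds change. How high is it? In the calculation that is a barrier that comes to 17.4 kcal/mol above the minimum at the reactant end of the path, in electronic energy at B3LYP-D3(BJ)/def2-SVP in the gas phase. Beside it I place a barrier that comes to 25.4 kcal/mol above the minimum at the reactant end of the path, in electronic energy at ωB97M-V/def2-TZVP//B3LYP-D3(BJ)/def2-SVP in the gas phase. Is that transition state early, central or late? Early or late is judged here by the bond orders: on average the three forming and breaking bonds have come 46% of their way at the transition state (early under 40%, late over 60%), which makes it central; the place on the way, in per cent of the stretch, is a second measure.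

I commit to one plain statement on the profile. The path runs in one stage. Do H1-C1 and H1-O4 change together or one after the other? Along the path H1-C1 and H1-O4 change together. And at the transition state, which of those two has come further? At the transition state, H1-C1 and H1-O4 are about equally far along. Where along the stretch does C6-Se3 reach the midpoint of its change? C6-Se3 has made half of its change by 55% of the stretch of the path in which the bonds change.

That leaves the far side of the path. I look at H1-O4 again, and at C6-Se3. The point at 98% of the stretch of the path in which the bonds change has an electronic energy at B3LYP-D3(BJ)/def2-SVP in the gas phase of 0.7 kcal/mol above the minimum at the reactant end of the path, with 0.99 Å for H1-O4 (bond order 0.79), 1.91 Å for H1-C1 (0.07), 2.87 Å for C6-Se3 (0.07). The point at 98% of that stretch is not the path's end: its energy stands 7.6 kcal/mol above the minimum at the product end of the path. The calculation finds a -6.9 kcal/mol reaction energy between the minima at the two ends of the path, in electronic energy at B3LYP-D3(BJ)/def2-SVP in the gas phase.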